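In `C[CH:4]=[N+:9]=[N-:6]` the carbon C4 carries a methyl group and a hydrogen and is joined through N9 to the terminal nitrogen N6. In `[CH:5]#[C:3]C(C)=O` the alkyne carbon C3 bears the acetyl group, and C5 bears only a hydrogen. Two new bonds are drawn: C4-C3 forms and N6-C5 forms, so a five-membered ring closes in the product `CC(=O)C1=CN=N[C@H]1C`, with the acetyl group on the ring carbon next to the methyl-bearing carbon.

From the structures the forecaster reasoned that the diazo carbon would act as the nucleophilic end of its molecule. It reasoned that the hydrogen-bearing alkyne carbon should be the electrophilic site, so that joining the diazo carbon to the acetyl-bearing carbon would be the mismatched pairing and should cost extra energy. The forecaster argued that the ketone should still make the alkyne a readier acceptor. For the reaction energy the forecaster expected a release, reasoning that two pi bonds would be exchanged for two sigma bonds and that the diazo unit would be lost.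

Before any energy is quoted its convention must be fixed: what follows is electronic energy at ωB97M-V/def2-TZVP on geometries from B3LYP-D3(BJ)/def2-SVP in the gas phase wherever nothing else is named, with each barrier counted from the separated molecules. For the height of the saddle point the calculation gives a barrier of 9.0 kcal/mol in electronic energy above the separated molecules at ωB97M-V/def2-TZVP//B3LYP-D3(BJ)/def2-SVP in the gas phase. On this quantity, the blind forecast of 14.0 kcal/mol for the barrier in electronic energy above the separated molecules at ωB97M-V/def2-TZVP//B3LYP-D3(BJ)/def2-SVP in the gas phase lies 5.0 kcal/mol over the calculated value. Product against reactants, the computed result is a -62.7 kcal/mol reaction energy in electronic energy between the separate, relaxed molecules of the two sides at ωB97M-V/def2-TZVP//B3LYP-D3(BJ)/def2-SVP in the gas phase. The blind forecast of -46.0 kcal/mol for the reaction energy in electronic energy between the separate, relaxed molecules of the two sides at ωB97M-V/def2-TZVP//B3LYP-D3(BJ)/def2-SVP in the gas phase lies 16.7 kcal/mol over the calculated value.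

The same saddle point can be counted from another starting point. The two partners form a complex on their way, and from it the climb is a barrier of 13.6 kcal/mol in electronic energy above the complex of the two partners at ωB97M-V/def2-TZVP//B3LYP-D3(BJ)/def2-SVP in the gas phase. At the level of the geometry itself, counted from the complex of the two partners the barrier in electronic energy at B3LYP-D3(BJ)/def2-SVP in the gas phase is 6.9 kcal/mol higher than counted from the separated molecules. The depth of the complex is no sharp number here: in a double-zeta basis close partners borrow each other's basis functions, and that lowers both the complex and the transition state by a few kcal/mol against the separated molecules.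

The level of theory is the second variable. With the saddle point and the minima on both sides kept as optimised at B3LYP-D3(BJ)/def2-SVP, the barrier in electronic energy above the separated molecules in the gas phase comes to 5.2 kcal/mol at B3LYP-D3(BJ)/def2-SVP, 10.1 kcal/mol at M06-2X/def2-TZVP, 4.3 kcal/mol at PBE0-D3(BJ)/def2-SVP and 9.0 kcal/mol at ωB97M-V/def2-TZVP. Taken one by one, set against B3LYP-D3(BJ)/def2-SVP, M06-2X/def2-TZVP//B3LYP-D3(BJ)/def2-SVP raises the barrier, counted from the separated molecules, by 4.8 kcal/mol, both in electronic energy in the gas phase. For the remaining functional, set against B3LYP-D3(BJ)/def2-SVP, PBE0-D3(BJ)/def2-SVP//B3LYP-D3(BJ)/def2-SVP moves the barrier, counted from the separated molecules, by 1.0 kcal/mol, which counts as about the same, both in electronic energy in the gas phase.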